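Study note: one step, forecast against calculation. The forecaster could see the structures, the bonds that change, the level, the medium and what was asked. It could see no number of the calculation. Here is the step as drawn: `COC[C@H]1CCN(c2ncc3c(NC(=O)Nc4c[n:9]ccc4C(=O)NC(C)C)nn(C)c3n2)C1.C[CH2:1][Br:4]>>COC[C@H]1CCN(c2ncc3c(NC(=O)Nc4c[n+:9]([CH2:1]C)ccc4C(=O)NC(C)C)nn(C)c3n2)C1.[Br-:4]`. The step drawn here, read from left to right, is a displacement of halide from an alkyl halide by the ring nitrogen of a pyridine-type heteroarene. N9 is the ring nitrogen of the substrate, and C1 is the methylene carbon of the bromoethane, bonded to Br4. N9-C1 forms and C1-Br4 breaks. Both reactants are neutral as drawn; the products are a ring cation with its positive charge on N9 and a bromide anion.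

The forecaster reasoned that charge would separate between two neutral partners. It expected that separation to go unstabilised with no solvent around, and it judged that this should weigh on the barrier. The forecaster thought the large substrate could polarise around the new charges, but it expected only a small reduction from that. It judged the approach to N9 unhindered. The forecaster assumed that the urea and the carboxamide would lower the nucleophilicity of N9 slightly. The forecaster expected the methyl group on C1 to help that carbon carry some cationic character, which should favour a stretched transition state. It expected a late transition state, with the forming N9-C1 bond fairly advanced and the carbon-bromine bond stretched.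

Now the calculation. OrbMol v2, a neural network potential taught on ωB97M-V/def2-TZVPD results, gave the structures and energies; only one starting conformer was followed. The setting, unless another is named: free energy (low modes after Grimme, 1 atm), OrbMol v2, the gas phase, with a barrier measured from the complex of the two partners. On the energy, the calculation arrives at a barrier that comes to 33.5 kcal/mol. The blind forecast of 27.0 kcal/mol for the barrier was 6.5 kcal/mol too low.

Now the geometry. The bond orders are of Wiberg's kind from GFN2-xTB and the charges are GFN2-xTB charges, on the potential's geometries. The optimised saddle point has an angle N9-C1-Br4 of 159° at the transition state. Its two changing bonds carry a bond order of 0.37 for N9-C1 at the transition state and a bond order of 0.48 for C1-Br4. For the carbon-bromine bond, the calculation has C1-Br4 measuring 1.96 Å at the reactant end of the path and C1-Br4 measuring 2.57 Å at the transition state. The forecast of 2.50 Å for C1-Br4 was 0.07 Å too short, which counts as a hit. The new bond to N9 shows N9-C1 measuring 1.48 Å at the product end of the path and N9-C1 measuring 1.97 Å at the transition state. The forecast of 2.02 Å for N9-C1 was 0.05 Å too long, which counts as a hit.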